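Notes to self on the ring closure `C[C:3](C)=[CH:9][N:1]=[CH2:6]>>C[C:3]1(C)[CH2:6][N:1]=[CH:9]1`. The forecaster saw the two drawn structures, the bonds that change, the method and the medium. It saw no energy, no geometry and no bond order from the calculation.

What the drawings say on their own. The reactant `[CH2:6]=[N:1][CH:9]=[C:3](C)C` is an open chain of four reacting atoms, C3, C9, N1 and C6. C3 carries two methyl groups and C6 is a methylene end. In the product `C[C:3]1(C)[CH:9]=[N:1][CH2:6]1` the same four atoms make a four-membered ring. C3-C6 forms. C3-C9 drops to a single bond. C9-N1 rises to a double bond. C6-N1 drops to a single bond. No bond breaks outright, so two double bonds are traded for one new single bond and one shifted double bond.

Now the forecast. The forecaster reasoned that closing a small ring from an open conjugated chain should cost energy, since the conjugation of the chain would be given up. It thought that making C3 a quaternary carbon inside the small ring would add to that cost. The forecaster argued that the two methyl groups might bias the chain toward closing, but it judged that this could not offset the cost. The forecaster concluded that a markedly endothermic step should have a late transition state, with the new bond expected to be well on its way. For the forming bond it expected a distance between a mere contact and a finished single bond. The barrier was expected to be high, and the forecaster thought that the quaternary centre would push it up a little further.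

Next, the calculation. On the overall course, the path runs in one stage. The saddle point has a single imaginary frequency of 601i cm-1, and its reacting atoms form the ring of four atoms. For the geometry of the new bond the calculation gives C3-C6 measuring 2.16 Å at the transition state, against C3-C6 measuring 1.57 Å at the product end of the path.

A convention to fix for the electronic side: bond orders are Wiberg bond orders in the IAO basis and charges are IAO charges, at B3LYP-D3(BJ)/def2-SVP. The calculation gives C3-C6 with a bond order of 0.55 at the transition state and C3-C9 with a bond order of 1.28. The two bonds at nitrogen come out as C9-N1 with a bond order of 1.61 and C6-N1 with a bond order of 1.35. As a measure of progress, C3-C6 stands at 55% of its change in bond order. The charges on the two carbons that join are 0.00 e on C3 at the reactant end of the path and -0.10 e on C6. At the saddle point the calculation gives -0.01 e on C3 at the transition state and -0.13 e on C6.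

Then the energies, with the convention stated once: barriers are counted from the minimum at the reactant end of the path; unless something else is named they are given in electronic energy, in the gas phase, at M06-2X/def2-TZVP//B3LYP-D3(BJ)/def2-SVP. The calculation gives a barrier of 44.6 kcal/mol in electronic energy above the minimum at the reactant end of the path at M06-2X/def2-TZVP//B3LYP-D3(BJ)/def2-SVP in the gas phase. For the balance of the step it gives a reaction energy of 4.8 kcal/mol in electronic energy between the minima at the two ends of the path at M06-2X/def2-TZVP//B3LYP-D3(BJ)/def2-SVP in the gas phase.

Verdicts, item by item. On the length of the new bond: the blind forecast of 2.15 Å for C3-C6 at the transition state came out 0.01 Å too short, which counts as a hit. On the position of the transition state: the blind forecast that the transition state would be late does not hold: the transition state is central. On the barrier: the blind forecast of 45.0 kcal/mol for the barrier in electronic energy above the minimum at the reactant end of the path at M06-2X/def2-TZVP//B3LYP-D3(BJ)/def2-SVP in the gas phase came out 0.4 kcal/mol too high, which counts as a hit.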